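`CO[C:6]1=[CH:4][CH:1]=[CH:9]C1.N#C/[CH:2]=[CH:5]/Cl`

I see two molecules and a forecaster's first thought: the forecaster reasoned that a five-membered diene would add across a substituted alkene in a single ring-closing event. The forecaster thought of the methoxy group on C6 as a donor that should push electron density to the other diene end. It reasoned that the cyano group should make the carbon next to its own the more electrophilic one. The forecaster judged the pairing of ends on this path to be the mismatched one. It expected C6-C5 to be the tighter of the two new contacts, and it expected C9-C2 to stay further out. The forecaster argued that the mismatch and the new quaternary centre at C6 should push the barrier up, while the locked shape of the diene ring and the cyano group should keep it within reach. The forecaster concluded that the transition state would be early.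

Now I name things properly. In the drawn structures partner A is `CO[C:6]1=[CH:4][CH:1]=[CH:9]C1`, which bears C1, C4, C6 and C9, and partner B is `N#C/[CH:2]=[CH:5]/Cl`, which bears C2 and C5. I read the bonds off the drawing. C6-C5 forms. C9-C2 forms. C4-C1 rises to a double bond. C6-C4 drops to a single bond, C1-C9 drops to a single bond, and C5-C2 drops to a single bond. The reacting atoms make a ring of six at the saddle point, and the arrangement is exo.

I take geometry before anything else. How close is the methoxy-bearing end? The optimised saddle point has C6-C5 measuring 2.17 Å at the transition state. On that distance, the forecast of 2.20 Å for C6-C5 is 0.03 Å longer than the calculated value and counts as a hit. I move to the other end of the diene. There the calculation finds C9-C2 measuring 2.22 Å. The forecast of 2.50 Å for C9-C2 is 0.28 Å longer than the calculated value. I note the vibration that carries the system over the top: a single imaginary frequency of 470i cm-1 belongs to this structure.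

Next I ask how much bonding is already there. A convention is needed for that: the bond orders are of Wiberg's kind, in the IAO basis and the charges are IAO charges, at B3LYP-D3(BJ)/def2-SVP. With it, C6-C5 has made 40% of its change in bond order at the transition state, and C9-C2 has made 39% of its change in bond order. I commit to that and ask about electron flow between the two molecules. Here partner A has given up 0.22 e of charge at the transition state. That leaves the place of the saddle point along the path: the blind forecast that the transition state would be early holds: the saddle point is early.

Only the height is left. I fix the convention once: the level is ωB97X-D/def2-TZVP//B3LYP-D3(BJ)/def2-SVP in the gas phase and the energies are given in electronic energy, unless something else is named; a barrier is counted from the separated molecules. What does bending each molecule cost, and what comes back? In the computed breakdown, the 18.3 kcal/mol of electronic energy to distort partner A, the 15.2 kcal/mol of electronic energy to distort partner B and the electronic interaction energy of -23.6 kcal/mol between them add up to the barrier of 9.9 kcal/mol in electronic energy above the separated molecules at B3LYP-D3(BJ)/def2-SVP in the gas phase. Then I let the single-point level speak. The climb comes out as an 18.4 kcal/mol barrier in electronic energy above the separated molecules at ωB97X-D/def2-TZVP//B3LYP-D3(BJ)/def2-SVP in the gas phase. As to that height, the blind forecast of 17.5 kcal/mol for the barrier in electronic energy above the separated molecules at ωB97X-D/def2-TZVP//B3LYP-D3(BJ)/def2-SVP in the gas phase lies 0.9 kcal/mol under the calculated value and counts as a hit.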